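`N#CC[C:5]#[N+:9][S-:2].C[CH:7]=[O:6]`

I have to make C5-C7 and S2-O6, and the whole job stands in one line: `N#CC[C:5]#[N+:9][S-:2].C[CH:7]=[O:6]>>C[C@H:7]1[C:5](CC#N)=[N:9][S:2][O:6]1`. C7-O6 drops to a single bond. C5-N9 is drawn triple on the left and double on the right. The drawn product `C[C@@H]1OSN=C1CC#N` is a five-membered ring.

As drawn, from left to right, this step is a 1,3-dipolar cycloaddition of a nitrile sulfide to a carbonyl group. This way round is computed here as a rival to the other one; whether partners of these two kinds take it in an experiment is not said here.

Now my questions. How high is the climb to the saddle point? Which kind of energy do I mean when I say barrier? Where does my count start? I settle the convention now: barriers are counted from the separated molecules; unless something else is named they are given in electronic energy, in the gas phase, at ωB97M-V/def2-TZVP//B3LYP-D3(BJ)/def2-SVP.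

I begin with the bare electronic energy. The calculation gives a barrier in electronic energy above the separated molecules at ωB97M-V/def2-TZVP//B3LYP-D3(BJ)/def2-SVP in the gas phase that comes to 16.3 kcal/mol. Zero-point energy is my next term. With it I have a barrier in electronic energy with zero-point energy above the separated molecules at ωB97M-V/def2-TZVP//B3LYP-D3(BJ)/def2-SVP in the gas phase that comes to 17.8 kcal/mol. Enthalpy is next on my list. I write down a barrier in enthalpy above the separated molecules at ωB97M-V/def2-TZVP//B3LYP-D3(BJ)/def2-SVP in the gas phase that comes to 16.9 kcal/mol.

Next comes the quantity that enters the rate constant: the difference in thermodynamic potential at constant temperature and pressure between the saddle point and its starting point. I take the harmonic form, and I get a barrier in free energy (harmonic, 1 atm) above the separated molecules at ωB97M-V/def2-TZVP//B3LYP-D3(BJ)/def2-SVP in the gas phase that comes to 30.4 kcal/mol. What about the low modes? Treated the Grimme way, they give a barrier in free energy (low modes after Grimme, 1 atm) above the separated molecules at ωB97M-V/def2-TZVP//B3LYP-D3(BJ)/def2-SVP in the gas phase that comes to 30.8 kcal/mol. The standard state is my last switch. For harmonic modes I note a barrier in free energy (harmonic, 1 M) above the separated molecules at ωB97M-V/def2-TZVP//B3LYP-D3(BJ)/def2-SVP in the gas phase that comes to 28.5 kcal/mol. Keeping the Grimme treatment, I land on a barrier in free energy (low modes after Grimme, 1 M) above the separated molecules at ωB97M-V/def2-TZVP//B3LYP-D3(BJ)/def2-SVP in the gas phase that comes to 28.9 kcal/mol.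

Until now every count began at the separated molecules. Where else can it begin? The two partners can form a complex, and that minimum is a zero of its own. From there I read a barrier in electronic energy above the complex of the two partners at ωB97M-V/def2-TZVP//B3LYP-D3(BJ)/def2-SVP in the gas phase that comes to 25.0 kcal/mol. The same zero carries a barrier in free energy (low modes after Grimme, 1 M) above the complex of the two partners at ωB97M-V/def2-TZVP//B3LYP-D3(BJ)/def2-SVP in the gas phase that comes to 27.4 kcal/mol. How far apart do the two zeros lie? Counted from the complex of the two partners the barrier in electronic energy at B3LYP-D3(BJ)/def2-SVP in the gas phase is 10.6 kcal/mol higher than counted from the separated molecules. Keep basis-set superposition in mind: with a double-zeta basis, partners that sit close use each other's basis functions, so the complex and the saddle point both come out a few kcal/mol too low relative to the separated molecules.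

I turn to where the step leads. The path shows a reaction energy in electronic energy between the minima at the two ends of the path at B3LYP-D3(BJ)/def2-SVP in the gas phase that comes to -10.3 kcal/mol. The step ends with a reaction energy in electronic energy between the minima at the two ends of the path at ωB97M-V/def2-TZVP//B3LYP-D3(BJ)/def2-SVP in the gas phase that comes to -23.5 kcal/mol.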